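In `CC(C)/[CH:7]=[S+:9]/[O-:1].CCCC[C:6]#[CH:2]>>CCCC[C:6]1=[CH:2][C@@H:7](C(C)C)[S:9][O:1]1` two bonds have to be made, C7-C2 and O1-C6, and none is drawn as broken. C7-S9 drops to a single bond. C2-C6 is drawn triple on the left and double on the right. S9 carries the formal plus charge on the left and O1 the formal minus charge, and neither carries a charge in the drawn product. The new ring runs through O1, C6, C2, C7 and S9, with the isopropyl group on C7 and the butyl chain on C6.

The step drawn here, read from left to right, is a 1,3-dipolar cycloaddition of a sulfine (a thiocarbonyl oxide) to an alkyne.

At the saddle point the reacting atoms form a ring of five atoms. That saddle point and the minima on both sides were optimised at B3LYP-D3(BJ)/def2-SVP in gas phase, and each further level here is a single point on those geometries.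

As a synthetic chemist, I want to ask two plain things of this alkyne and this sulfine. How high is the barrier, and how much does that number depend on the level used?

Unless something else is named, an energy here is an electronic energy at B3LYP-D3(BJ)/def2-SVP in the gas phase, and a barrier is counted from the separated molecules. The starting figure for the step is a 10.1 kcal/mol barrier in electronic energy above the separated molecules at B3LYP-D3(BJ)/def2-SVP in the gas phase. Across the whole step the same level has a reaction energy in electronic energy between the separate, relaxed molecules of the two sides at B3LYP-D3(BJ)/def2-SVP in the gas phase that comes to -68.5 kcal/mol.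

The next single point changes the basis set alone. It returns a 17.9 kcal/mol barrier in electronic energy above the separated molecules at B3LYP-D3(BJ)/def2-TZVP//B3LYP-D3(BJ)/def2-SVP in the gas phase. For the two ends of the step it has a reaction energy in electronic energy between the separate, relaxed molecules of the two sides at B3LYP-D3(BJ)/def2-TZVP//B3LYP-D3(BJ)/def2-SVP in the gas phase that comes to -48.3 kcal/mol. Set against B3LYP-D3(BJ)/def2-SVP, B3LYP-D3(BJ)/def2-TZVP//B3LYP-D3(BJ)/def2-SVP raises the barrier, counted from the separated molecules, by 7.8 kcal/mol, both in electronic energy in the gas phase.

Now comes the original basis set with a different functional. This single point returns a 9.6 kcal/mol barrier in electronic energy above the separated molecules at PBE0-D3(BJ)/def2-SVP//B3LYP-D3(BJ)/def2-SVP in the gas phase. Its figure for the whole step is a reaction energy in electronic energy between the separate, relaxed molecules of the two sides at PBE0-D3(BJ)/def2-SVP//B3LYP-D3(BJ)/def2-SVP in the gas phase that comes to -75.7 kcal/mol. Set against B3LYP-D3(BJ)/def2-SVP, PBE0-D3(BJ)/def2-SVP//B3LYP-D3(BJ)/def2-SVP moves the barrier, counted from the separated molecules, by 0.5 kcal/mol, which counts as about the same, both in electronic energy in the gas phase.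

Three levels remain, and they share one basis set while each has a functional of its own. The calculation with the first of them has a 20.6 kcal/mol barrier in electronic energy above the separated molecules at M06-2X/def2-TZVP//B3LYP-D3(BJ)/def2-SVP in the gas phase, and for the whole step it has a reaction energy in electronic energy between the separate, relaxed molecules of the two sides at M06-2X/def2-TZVP//B3LYP-D3(BJ)/def2-SVP in the gas phase that comes to -54.9 kcal/mol. Set against B3LYP-D3(BJ)/def2-SVP, M06-2X/def2-TZVP//B3LYP-D3(BJ)/def2-SVP raises the barrier, counted from the separated molecules, by 10.5 kcal/mol, both in electronic energy in the gas phase.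

The second of the three returns a 20.5 kcal/mol barrier in electronic energy above the separated molecules at ωB97M-V/def2-TZVP//B3LYP-D3(BJ)/def2-SVP in the gas phase. Its figure for the whole step is a reaction energy in electronic energy between the separate, relaxed molecules of the two sides at ωB97M-V/def2-TZVP//B3LYP-D3(BJ)/def2-SVP in the gas phase that comes to -55.2 kcal/mol. Set against B3LYP-D3(BJ)/def2-SVP, ωB97M-V/def2-TZVP//B3LYP-D3(BJ)/def2-SVP raises the barrier, counted from the separated molecules, by 10.3 kcal/mol, both in electronic energy in the gas phase.

The third returns a 22.8 kcal/mol barrier in electronic energy above the separated molecules at ωB97X-D/def2-TZVP//B3LYP-D3(BJ)/def2-SVP in the gas phase. For the two ends of the step it has a reaction energy in electronic energy between the separate, relaxed molecules of the two sides at ωB97X-D/def2-TZVP//B3LYP-D3(BJ)/def2-SVP in the gas phase that comes to -53.2 kcal/mol. Set against B3LYP-D3(BJ)/def2-SVP, ωB97X-D/def2-TZVP//B3LYP-D3(BJ)/def2-SVP raises the barrier, counted from the separated molecules, by 12.6 kcal/mol, both in electronic energy in the gas phase.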